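In `CC(=O)[C:6]1=[CH:1][C:9](=O)[C@@H:4]1C>>CC(=O)/[C:6]([CH:1]=[C:9]=O)=[CH:4]/C`, how high is the climb to the point at which the ring gives way? The step drawn here, read from left to right, is an electrocyclic ring opening of a cyclobutenone to a vinylketene. The left-hand structure holds a four-membered ring of C6, C1, C9 and C4. C9 bears the ketone oxygen, C6 bears an acetyl group and is double-bonded to C1, and C4 bears a methyl group and a hydrogen. In the right-hand structure that ring is gone: C9-C4 breaks, and no new bond forms between any pair of atoms. The drawn double bonds shift as well. C9-C1 rises to a double bond, which gives the ketene unit of C1, C9 and the oxygen. C6-C4 also rises to a double bond, and C1-C6 drops to a single bond. The acetyl group therefore stands on one reacting atom, C6, and the methyl group on another, C4.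

Several questions arise from the drawing. How long is C9-C4 at the saddle point? How far has its bond order moved, and where do the three other ring bonds stand at that moment? Does charge gather on either end of the breaking bond?

The calculation starts from C9-C4 at 1.57 Å at the reactant end of the path and reaches C9-C4 at 2.08 Å at the transition state. The bond orders are of Wiberg's kind, in the IAO basis and the charges are IAO charges, at B3LYP-D3(BJ)/def2-SVP. The breaking bond shows a bond order of 0.43 for C9-C4 at the transition state, and C9-C4 stands at 56% of its change in bond order. Across the other ring bonds, the optimised structure has a bond order of 1.33 for C9-C1, a bond order of 1.29 for C6-C4 and a bond order of 1.38 for C1-C6. The carbonyl end of the breaking bond carries 0.38 e on C9 at the reactant end of the path, then 0.39 e on C9 at the transition state. The methyl-bearing end carries -0.14 e on C4 at the reactant end of the path, then -0.17 e on C4 at the transition state. This is a central transition state, and the path has a single stage. The saddle point has a single imaginary frequency of 623i cm-1.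

Now the height of the climb. What follows is free energy (harmonic, 1 M) at B3LYP-D3(BJ)/def2-TZVP on geometries from B3LYP-D3(BJ)/def2-SVP in the gas phase, with each barrier counted from the reactant at its lowest located minimum, wherever nothing else is named. The step demands a 26.2 kcal/mol barrier in free energy (harmonic, 1 M) above the reactant at its lowest located minimum at B3LYP-D3(BJ)/def2-TZVP//B3LYP-D3(BJ)/def2-SVP in the gas phase. Where does it end? The step closes at `C/C=C(\C=C=O)C(C)=O` with a reaction energy that comes to -11.1 kcal/mol in free energy (harmonic, 1 M) between the reactant and the product, each at its lowest located minimum at B3LYP-D3(BJ)/def2-TZVP//B3LYP-D3(BJ)/def2-SVP in the gas phase.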